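`C[Si](C)(C)O[C:4]1=[CH:8][CH2:6][S:1](=O)(=O)[C@@H:9]1C`

A: Start with the ring as drawn. It has five members. C9 is bonded to S1 and carries a methyl group. C4 sits next to C9, carries the trimethylsilyloxy group and is double-bonded to C8. C6 is the other carbon on S1 and bears only hydrogens. The step is `C[Si](C)(C)O[C:4]1=[CH:8][CH2:6][S:1](=O)(=O)[C@@H:9]1C>>C[Si](C)(C)O/[C:4](=[CH:9]\C)[CH:8]=[CH2:6].O=[S:1]=O`.

B: Which bonds change in the drawing?

A: C9-S1 and C6-S1 break. C4-C8 drops to a single bond, while C9-C4 and C8-C6 each rise to a double bond.

B: What is the step called?

A: The step drawn here, read from left to right, is a cheletropic loss of sulfur dioxide from a 3-sulfolene to a diene.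

B: What would one expect from the structures alone?

A: The forecaster reasoned that breaking both carbon-sulfur bonds should cost more in electronic energy than conjugation and sulfur dioxide repay. The forecaster argued that the methyl group and the silyloxy group should each ease the climb slightly. The barrier should then sit slightly below that of the unsubstituted ring, and the reaction should be uphill in electronic energy.

B: Then how high is the climb?

A: What follows is electronic energy at ωB97M-V/def2-TZVP on geometries from B3LYP-D3(BJ)/def2-SVP in the gas phase wherever nothing else is named, with each barrier counted from the reactant at its lowest located minimum. The calculation gives a 30.2 kcal/mol barrier in electronic energy above the reactant at its lowest located minimum at ωB97M-V/def2-TZVP//B3LYP-D3(BJ)/def2-SVP in the gas phase. The blind forecast of 33.0 kcal/mol for the barrier in electronic energy above the reactant at its lowest located minimum at ωB97M-V/def2-TZVP//B3LYP-D3(BJ)/def2-SVP in the gas phase came out 2.8 kcal/mol too high.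

B: How does that barrier read in other kinds of energy?

A: Zero-point energy comes first, with a 28.7 kcal/mol barrier in electronic energy with zero-point energy above the reactant at its lowest located minimum at ωB97M-V/def2-TZVP//B3LYP-D3(BJ)/def2-SVP in the gas phase. Enthalpy then gives a 28.8 kcal/mol barrier in enthalpy above the reactant at its lowest located minimum at ωB97M-V/def2-TZVP//B3LYP-D3(BJ)/def2-SVP in the gas phase. Free energy arrives at a 29.1 kcal/mol barrier in free energy (harmonic, 1 atm) above the reactant at its lowest located minimum at ωB97M-V/def2-TZVP//B3LYP-D3(BJ)/def2-SVP in the gas phase. The molar standard state leaves a 29.1 kcal/mol barrier in free energy (harmonic, 1 M) above the reactant at its lowest located minimum at ωB97M-V/def2-TZVP//B3LYP-D3(BJ)/def2-SVP in the gas phase.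

B: And the soft vibrations?

A: In the treatment after Grimme, each vibration's entropy lies between that of a harmonic oscillator and that of a free rotor, and the softer the vibration, the closer to the rotor; zero-point energy and enthalpy stay harmonic. That treatment yields a 28.7 kcal/mol barrier in free energy (low modes after Grimme, 1 atm) above the reactant at its lowest located minimum at ωB97M-V/def2-TZVP//B3LYP-D3(BJ)/def2-SVP in the gas phase. Its molar counterpart is a 28.7 kcal/mol barrier in free energy (low modes after Grimme, 1 M) above the reactant at its lowest located minimum at ωB97M-V/def2-TZVP//B3LYP-D3(BJ)/def2-SVP in the gas phase.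

B: What happens on the same geometries at other levels?

A: Keeping the structures of the saddle point and of the minima on both sides as B3LYP-D3(BJ)/def2-SVP gave them, the barrier in electronic energy above the reactant at its lowest located minimum in the gas phase is 16.0 kcal/mol at B3LYP-D3(BJ)/def2-SVP, 19.6 kcal/mol at B3LYP/6-31G(d), 24.4 kcal/mol at M06-2X/6-311+G(d,p), 28.2 kcal/mol at M06-2X/def2-TZVP and 30.2 kcal/mol at ωB97M-V/def2-TZVP.

B: And each shift from the level of the geometry?

A: To begin with, going from B3LYP-D3(BJ)/def2-SVP to B3LYP/6-31G(d)//B3LYP-D3(BJ)/def2-SVP, in electronic energy in the gas phase, raises the barrier, counted from the reactant at its lowest located minimum, by 3.5 kcal/mol. Next, going from B3LYP-D3(BJ)/def2-SVP to M06-2X/6-311+G(d,p)//B3LYP-D3(BJ)/def2-SVP, in electronic energy in the gas phase, raises the barrier, counted from the reactant at its lowest located minimum, by 8.4 kcal/mol. Finally, going from B3LYP-D3(BJ)/def2-SVP to M06-2X/def2-TZVP//B3LYP-D3(BJ)/def2-SVP, in electronic energy in the gas phase, raises the barrier, counted from the reactant at its lowest located minimum, by 12.2 kcal/mol.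

B: Where does the step lead?

A: The path shows a 13.7 kcal/mol reaction energy in electronic energy between the minima at the two ends of the path at ωB97M-V/def2-TZVP//B3LYP-D3(BJ)/def2-SVP in the gas phase. The same path has a -2.4 kcal/mol reaction energy in electronic energy between the minima at the two ends of the path at B3LYP-D3(BJ)/def2-SVP in the gas phase. The two sides show a 17.7 kcal/mol reaction energy in electronic energy between the separate, relaxed molecules of the two sides at ωB97M-V/def2-TZVP//B3LYP-D3(BJ)/def2-SVP in the gas phase. The blind forecast of 12.0 kcal/mol for the reaction energy in electronic energy between the separate, relaxed molecules of the two sides at ωB97M-V/def2-TZVP//B3LYP-D3(BJ)/def2-SVP in the gas phase came out 5.7 kcal/mol too low.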